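Let us take this case the way a forecaster met it. What could it see? It had the structures, the list of bonds that change, the level and the medium. What could it not see? Any number from the calculation: no energy, no length, no charge. Here is the step as drawn: `C/[CH:1]=[CH:10]\Br.Fc1c(F)c(F)c([C:4](=[O:8])[O:5][OH:3])c(F)c1F>>C[C@H:1]1[C@@H:10](Br)[O:3]1.Fc1c(F)c(F)c([C:4]([OH:8])=[O:5])c(F)c1F`.

As drawn, from left to right, this step is an epoxidation of an alkene by a peracid (the Prilezhaev reaction).

Partner A is `C/[CH:1]=[CH:10]\Br`, which bears C1 and C10, and partner B is `[O:8]=[C:4]([O:5][OH:3])c1c(F)c(F)c(F)c(F)c1F`, which bears O3, C4, O5, H3 and O8.

You can read the changes off the drawing: C1-O3 and C10-O3 form, H3-O8 forms, and O3-H3 and O3-O5 break.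

So how would you estimate the barrier from this? The forecaster reasoned that the bromine on C10 should make the double bond a poorer nucleophile. It expected the methyl group on C1 to compensate only in part. The forecaster reasoned that the fully fluorinated ring should make O3 a much better electrophile. It concluded that the two effects should roughly cancel, and that the barrier above the complex should sit slightly on the low side of the range for a simple alkene.

And the geometry? The forecaster expected O3-O5 to be stretched well past its equilibrium length and still unbroken at the transition state. It expected H3 to stay largely bonded to O3, with the H3-O8 contact shortened. It reasoned that partial bonds to C1 and C10 and a part-way cleavage of O3-O5 should place the transition state in the middle of the path.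

Now open the calculation, and begin with the peroxide bond. How far has it stretched? You start from O3-O5 measuring 1.42 Å at the reactant end of the path and arrive at O3-O5 measuring 1.85 Å at the transition state. The forecast of 1.87 Å for O3-O5 is 0.02 Å longer than the calculated value and counts as a hit.

What about the contact that receives the proton? Compare H3-O8 measuring 0.99 Å at the product end of the path with H3-O8 measuring 1.67 Å at the transition state. The forecast of 1.80 Å for H3-O8 is 0.13 Å longer than the calculated value.

Turn next to the two bonds that O3 makes to the alkene carbons. C1-O3 at the transition state, 1.97 Å, is shorter than C10-O3, 2.21 Å.

How far has each bond come? For this question, charges are IAO charges and bond orders are Wiberg bond orders in the IAO basis, at B3LYP-D3(BJ)/def2-SVP. O3-O5 has made 49% of its change in bond order at the transition state, and C1-O3 has made 40% of its change in bond order. C10-O3 has made 26% of its change in bond order. On the proton's side, H3-O8 has made 8% of its change in bond order, and O3-H3 has made 7% of its change in bond order. On average the several forming and breaking bonds stand at 26% of their change in bond order. The calculation assigns a synchronicity of 0.65 at the transition state. The blind forecast that the transition state would be central does not hold: the transition state is early.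

Energies come next, and the level is ωB97M-V/def2-TZVP//B3LYP-D3(BJ)/def2-SVP in the gas phase, the energies are given in electronic energy and a barrier is counted from the complex of the two partners, unless something else is named. Now split the saddle point into its two partners. The 2.2 kcal/mol of electronic energy to distort partner A, the 27.6 kcal/mol of electronic energy to distort partner B and the electronic interaction energy of -18.2 kcal/mol between them add up to the barrier of 11.6 kcal/mol in electronic energy above the separated molecules at B3LYP-D3(BJ)/def2-SVP in the gas phase.

What does the whole step deliver? You have a -54.2 kcal/mol reaction energy at ωB97M-V/def2-TZVP//B3LYP-D3(BJ)/def2-SVP in the gas phase, in electronic energy, between the minima at the two ends of the path.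

One question remains: how high is the step itself? Here the calculation gives a 29.8 kcal/mol barrier at ωB97M-V/def2-TZVP//B3LYP-D3(BJ)/def2-SVP in the gas phase, in electronic energy, above the complex of the two partners. The blind forecast of 17.0 kcal/mol for the barrier in electronic energy above the complex of the two partners at ωB97M-V/def2-TZVP//B3LYP-D3(BJ)/def2-SVP in the gas phase lies 12.8 kcal/mol under the calculated value.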